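The question is which bonds change in the reaction `CC(C(C)C)=[C:7]=[O:9].CO[C:6](C)=[C:2]=O>>CO[C@@:6]1(C)/[C:7](=C(/C)C(C)C)[O:9][C:2]1=O`, and how high the barrier of this step is.

C7 is the central carbon of one ketene: it carries the oxygen O9 through a double bond, and its other double bond runs to a carbon bearing a methyl group and an isopropyl group. C6 belongs to the other ketene: it bears a methoxy group and a methyl group and is doubly bonded to C2, which in turn carries an unlabelled oxygen through a double bond. Each molecule has two double bonds meeting at one carbon, C7 in one and C2 in the other.

Now the product, read atom by atom. C6 is joined to C7 and to C2, and O9 is joined to C7 and to C2. The ring runs C6, C7, O9, C2 and back to C6. The drawn product has a four-membered ring of three carbons and one oxygen, a lactone. From these connections the bond list can be read: C6-C7 forms and C2-O9 forms in the same step, C6-C2 drops to a single bond, and C7-O9 drops to a single bond. One ketene reacts through its carbon-oxygen double bond and the other through its carbon-carbon double bond. The double bond from C7 to the carbon with the methyl and isopropyl groups stands outside the ring in the product, and C2 keeps its double bond to the unlabelled oxygen. C6 ends with four single bonds, to the methoxy oxygen, the methyl group, C7 and C2, and it is the stereocentre of the product.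

The drawn structures give the bond list; the height of the barrier comes from the calculation.

No structure was relaxed in a solvent: each number there rests on single points at the gas-phase geometries and is set against the gas phase; energies are electronic, at B3LYP-D3(BJ)/def2-SVP, the barrier counted from the complex of the two partners; 0.5 kcal/mol or less counts as about the same.

For this step the calculation gives a barrier of 19.8 kcal/mol in the gas phase.

Acetonitrile lowers the barrier by 0.4 kcal/mol in the conductor-like model and lowers it by 0.4 kcal/mol in SMD: both count as about the same as in the gas phase.

Toluene lowers the barrier by 0.2 kcal/mol in the conductor-like model and lowers it by 0.1 kcal/mol in SMD: both count as about the same as in the gas phase.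

Between the two solvents in the conductor-like model the barrier differs by 0.2 kcal/mol, which counts as about the same.

The charges are IAO charges.

The labelled atoms are C6 and C2 of the ketene with the methoxy group and C7 and O9 of the ketene with the isopropyl group, and the bonds that change at them are C6-C7 and C2-O9, which form, and C6-C2 and C7-O9, which each drop to a single bond.

At the transition state the labelled atoms bear 0.13 e more charge, signs aside, than at the reactant end of the path.

Take 100 steps computed alike whose labelled atoms bear over 0.10 e more charge, signs aside, at the transition state: acetonitrile in the conductor-like model lowers the barrier in 73 of them, leaves it about the same in 20 and raises it in 7; this step is among the 20 with about the same barrier; in SMD acetonitrile leaves this step's barrier about the same.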